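A: Start at the reactant end, with every bond as drawn in `C[SiH:7](C)[CH2:8]/[CH:2]=[CH:1]/c1cccc(C#N)c1`. Si7 carries two methyl groups and a hydrogen and is bonded to the methylene carbon C8. C8 is bonded to C2, C2 is double-bonded to C1, and C1 bears a benzene ring with a cyano group in the meta position.

B: Give me the whole step as drawn.

A: It runs `C[SiH:7](C)[CH2:8]/[CH:2]=[CH:1]/c1cccc(C#N)c1>>C[SiH:7](C)[C@@H:1](c1cccc(C#N)c1)[CH:2]=[CH2:8]`. The step drawn here, read from left to right, is a 1,3-silyl shift of an allylsilane.

B: Read the right-hand side for me, atom by atom.

A: Si7 keeps its two methyl groups and its hydrogen, and its carbon partner is now C1. C1 holds Si7, the ring, a hydrogen and C2, four different groups. C2 is double-bonded to C8, which is now a methylene end.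

B: Then name the bonds at stake.

A: Si7-C1 forms and Si7-C8 breaks. C8-C2 rises to a double bond, and C2-C1 drops to a single bond.

B: The chain C8, C2, C1 stands on both sides of the arrow, and Si7 is bonded to one end of it on the left and to the other end on the right. What do the numbers refer to?

A: Unless something else is named, an energy here is an electronic energy at B3LYP-D3(BJ)/def2-SVP in the gas phase, and a barrier is counted from the minimum at the reactant end of the path. Bond orders are Wiberg bond orders in the IAO basis and charges are IAO charges.

B: Take me along the path, then.

A: Look at Si7 with its partners C8 and C1: at 2% of the stretch of the path in which the bonds change the electronic energy at B3LYP-D3(BJ)/def2-SVP in the gas phase is 22.7 kcal/mol above the minimum at the reactant end of the path, with Si7-C1 at 2.86 Å (bond order 0.03), Si7-C8 at 1.95 Å (0.76).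

B: Where does the transition state lie?

A: The transition state comes at 55% of the stretch of the path in which the bonds change. Judged by how far the bond changes have come, the transition state is central.

B: How high does it stand?

A: The calculation finds a barrier in electronic energy above the minimum at the reactant end of the path at B3LYP-D3(BJ)/def2-SVP in the gas phase that comes to 46.9 kcal/mol. Beside it stands a barrier in electronic energy above the minimum at the reactant end of the path at ωB97M-V/def2-TZVP//B3LYP-D3(BJ)/def2-SVP in the gas phase that comes to 46.8 kcal/mol.

B: Do Si7-C8 and Si7-C1 change together or one after the other?

A: Along the path Si7-C1 lags behind Si7-C8. Si7-C8 reaches half of its change at 34% of the stretch of the path in which the bonds change, and Si7-C1 reaches half of its change at 70% of that stretch. Along the path the bonds change in one stage.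

B: How far have Si7-C1 and Si7-C8 come at the transition state?

A: At 55% of the stretch of the path in which the bonds change the electronic energy at B3LYP-D3(BJ)/def2-SVP in the gas phase is 46.9 kcal/mol above the minimum at the reactant end of the path, with Si7-C1 at 2.39 Å (bond order 0.22), Si7-C8 at 2.50 Å (0.18). The point at 55% of that stretch is not the path's end: its energy stands 41.6 kcal/mol above the minimum at the product end of the path. The step carries a reaction energy in electronic energy between the minima at the two ends of the path at B3LYP-D3(BJ)/def2-SVP in the gas phase that comes to 5.3 kcal/mol.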